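At the reactant end of the path stands `C=CCOc1ccccc1C1CC1`, written with labels as `c1c(C2CC2)[c:5]([O:2][CH2:1][CH:11]=[CH2:4])[cH:7][cH:8][cH:6]1`. An allyl chain of three carbons, C1, C11 and C4, hangs on the ether oxygen O2, which is bonded to the ring carbon C5. One neighbour of C5 in the benzene ring carries a cyclopropyl group; the other neighbour, C7, carries only a hydrogen. The product is `C=CC[C@@H]1C=CC=C(C2CC2)C1=O`, a cyclohexadienone in which the allyl chain has moved from oxygen to carbon and has been turned end for end.

Reading the two structures against each other gives the list of changes. C7-C4 forms. O2-C1 breaks. C5-O2 rises to a double bond and becomes the carbonyl group of the product, while inside the chain C1-C11 rises to a double bond and C11-C4 drops to a single bond. In the ring, C7 becomes a saturated carbon bearing four substituents. The atoms O2, C1, C11, C4, C7 and C5 make up a six-membered ring at the transition state, which the calculation has in the boat shape; the change reaches beyond that ring into the remaining carbons of the arene.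

Three questions remain open once the structures have been read. Do the carbon-oxygen bond and the new carbon-carbon bond change in one sequence or the other? Where on the path does the transition state lie? How high is the barrier?

Two conventions are needed for the answers. Throughout, by bond order is meant the Wiberg bond order in the IAO basis. For the energies, what follows is electronic energy at B3LYP-D3(BJ)/def2-SVP in the gas phase wherever nothing else is named, with each barrier counted from the minimum at the reactant end of the path.

The place to look on the reactant side of the path is the pair of atoms at each end of the allyl chain, C1 against O2 and C4 against C7: at 24% of the stretch of the path in which the bonds change the electronic energy at B3LYP-D3(BJ)/def2-SVP in the gas phase is 27.6 kcal/mol above the minimum at the reactant end of the path, with C7-C4 at 2.59 Å (bond order 0.08), O2-C1 at 1.84 Å (0.62).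

As for the sequence of the two bonds, along the path O2-C1 changes before C7-C4. On the location of the saddle point, the transition state lies at 55% of the stretch of the path in which the bonds change. The top of the path corresponds to a barrier in electronic energy above the minimum at the reactant end of the path at B3LYP-D3(BJ)/def2-SVP in the gas phase that comes to 35.4 kcal/mol. A single-point energy on the same geometries yields a barrier in electronic energy above the minimum at the reactant end of the path at ωB97M-V/def2-TZVP//B3LYP-D3(BJ)/def2-SVP in the gas phase that comes to 43.0 kcal/mol. What these two values show is the spread between two functionals for one gas-phase path, and nothing about rates is derived from them here.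

What remains to inspect is the product side, where the same two contacts are again the ones to read: at 96% of the stretch of the path in which the bonds change the electronic energy at B3LYP-D3(BJ)/def2-SVP in the gas phase is 22.5 kcal/mol above the minimum at the reactant end of the path, with C7-C4 at 1.72 Å (bond order 0.84), O2-C1 at 2.56 Å (0.03).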